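`[CH:3]#[N+:1][S-:5].CC(C)[C:2]1=[CH:9]CCC1>>CC(C)[C@@:2]12CCC[C@@H:9]1[CH:3]=[N:1][S:5]2`

`[CH:3]#[N+:1][S-:5].c1coc([C:2]2=[CH:9]CCC2)n1>>c1coc([C@:2]23CCC[C@H:9]2[CH:3]=[N:1][S:5]3)n1`

Read from left to right, both reactions drawn here are of one class: each is a 1,3-dipolar cycloaddition of a nitrile sulfide to an alkene.

The single change between the two structures is the group on C2: the isopropyl member carries an isopropyl group there, and the oxazol-2-yl member carries an oxazol-2-yl ring, attached through the ring carbon that stands between the ring oxygen and the ring nitrogen. The nitrile sulfide is the same molecule in both members. Its C3 bears one hydrogen and is triple-bonded to N1, which has a formal positive charge, and N1 is bonded to S5, which has a formal negative charge. The alkene in each member is a cyclopentene, a ring of five carbons. Its double bond joins C2 to C9, and C9 bears one hydrogen. Two bonds form in the drawn step, C3-C9 and S5-C2, and no bond is drawn as breaking. C9-C2 drops to a single bond, and C3-N1 is drawn as a double bond in the product. The changed group therefore stands on an atom that gains a bond. Each product is a fused bicycle: the carbocycle shares C2-C9 with a new ring that runs through C2, S5, N1, C3 and C9. In each product, C2 bears the changed group.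

All barriers here are electronic energies in the gas phase; gaps of 1.0 kcal/mol or less are left uncalled; a barrier means, for both members, the height above the separated molecules; one set of geometries, from B3LYP-D3(BJ)/def2-SVP, serves both levels.

The barriers at B3LYP/def2-SVP are 12.8 kcal/mol for the isopropyl member and 10.9 kcal/mol for the oxazol-2-yl member: the two lie 1.9 kcal/mol apart, and the oxazol-2-yl member has the lower barrier.

The isopropyl member's barrier stands at 3.8 kcal/mol and the oxazol-2-yl member's at 2.3 kcal/mol at B3LYP-D3(BJ)/def2-SVP: the two lie 1.5 kcal/mol apart, and the oxazol-2-yl member has the lower barrier.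

Set against B3LYP/def2-SVP, B3LYP-D3(BJ)/def2-SVP moves the isopropyl member's barrier by -9.0 kcal/mol and the oxazol-2-yl member's by -8.6 kcal/mol; with its sign, as the oxazol-2-yl member's barrier less the isopropyl member's, the gap reads -1.9 kcal/mol and then -1.5 kcal/mol: a move of 0.4 kcal/mol.

For the 522 pairs counted in this class, which 364 reactions make up, the median size of a barrier's move is 9.3 kcal/mol, that of a gap's move 0.6 kcal/mol; 1.8 kcal/mol or less holds for eight of ten gaps; where the gap is called at B3LYP/def2-SVP, in 317 pairs, the order holds at B3LYP-D3(BJ)/def2-SVP in 227, turns in 8 and is too close to call in 82; the count holds this pair too.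

If a further pair of this class is in question, the gap at B3LYP-D3(BJ)/def2-SVP is estimated as the gap at B3LYP/def2-SVP, plus or minus 1.8 kcal/mol in eight cases of ten; a single barrier is another matter: its median move, 9.3 kcal/mol, is at least twice the gap's, 0.6 kcal/mol; these numbers are on the change of level alone, not on how true either level is.

The gap of this pair moves by 0.4 kcal/mol, which lies within the 1.8 kcal/mol of eight in ten; the oxazol-2-yl member has the lower barrier at B3LYP/def2-SVP and at B3LYP-D3(BJ)/def2-SVP alike: the order holds.

How often such an estimate holds was counted on some computed cases of the class; for further cases it may hold less often.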